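Take the reaction as drawn, `C/[N+:6]([CH2-:7])=[CH:4]\C#N.N#CC[CH:2]=[CH2:8]>>C[N:6]1[CH2:7][C@@H:2](CC#N)[CH2:8][C@@H:4]1C#N`, and read off what sits on or next to the reacting atoms.

As drawn, from left to right, this step is a 1,3-dipolar cycloaddition of an azomethine ylide to an alkene.

What do you find on the ylide? N6 carries the formal positive charge and a methyl group, and it is joined to both carbon ends. C7 is a methylene end with the formal negative charge. C4 is joined to N6 by the drawn double bond, and it bears one hydrogen and a cyano group, which stands directly on this reacting atom.

And the alkene? It is a nitrile with a terminal double bond, between C2 and C8. C8 is the terminal methylene, with nothing on it but two hydrogens. C2 bears one hydrogen and a cyanomethyl group, and there the cyano group stands one carbon away from the reacting atom.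

Which bonds change, then? Two new bonds form: C4-C8 and C7-C2. You can read the pairing straight off the labels: the cyano-bearing end of the ylide joins the terminal carbon of the alkene, and the methylene end of the ylide joins the carbon with the cyanomethyl group. C8-C2 drops to a single bond, and so does C4-N6.

What is new in the product? It is a pyrrolidine, a five-membered ring of N6, C7, C2, C8 and C4. N6 is a neutral ring nitrogen that keeps its methyl group, and the formal charges are gone. C4 and C2 are drawn as stereocentres, bearing the cyano and the cyanomethyl group.

Gas phase, electronic energies, barriers from the complex of the two partners; the geometries come from B3LYP-D3(BJ)/def2-SVP. From the separated molecules this step's barrier at M06-2X/def2-TZVP reads 0.8 kcal/mol; they first bind to a complex 5.9 kcal/mol below them, and from that complex the barriers here are counted.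

-0.2 kcal/mol: by so much this step's barrier moves from M06-2X/def2-TZVP, 6.7 kcal/mol, to ωB97M-V/def2-TZVP, 6.5 kcal/mol. Eight of ten of the 308 steps of its class computed alike show a move between -0.6 kcal/mol and +0.2 kcal/mol, with a median of -0.3 kcal/mol: this step lies inside that span. Between M06-2X/def2-TZVP and ωB97M-V/def2-TZVP the class's median move is small, -0.3 kcal/mol: on a next step of this class computed alike it is the allowance that counts: 0.5 kcal/mol around the barrier at M06-2X/def2-TZVP with the median added, as in eight of ten or more of these steps. On this step itself 6.7 kcal/mol with the median added gives 6.4 kcal/mol, 0.1 kcal/mol from the 6.5 kcal/mol at ωB97M-V/def2-TZVP: within that allowance; with nothing added the two barriers lie 0.2 kcal/mol apart; this step is one of the 308 steps counted.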